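Start with the drawing and read off the groups on the reacting atoms: `C[C:8](=O)[N:1](C)N[C:2](=O)[OH:7]>>C[N:1]1N[C:2]1=O.C[C:8](=O)[OH:7]`. The steps classed with this one are steps that start from one molecule, taken from two public data sets and computed anew; they share one pattern of bonds with it: a carbon-nitrogen bond forms, a carbon-oxygen bond forms, a carbon-nitrogen bond breaks and a carbon-oxygen bond breaks. The class takes in which changing bonds share an atom and leaves out all else in a structure; in size the members go up to 9 non-hydrogen atoms.

Now take the reactant, `C[C:8](=O)[N:1](C)N[C:2](=O)[OH:7]`, one reacting atom at a time. What sits on N1? You find a methyl group, the acetyl carbon C8, and a second nitrogen that carries one hydrogen. C8 bears a methyl group and a doubly bonded oxygen, so N1 is an amide nitrogen as drawn. And what stands at the other end of the chain? C2 is bonded to that second nitrogen, and it bears a doubly bonded oxygen and the hydroxyl oxygen O7, so this end is a carbamic acid group.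

Which bonds change? N1-C8 breaks and C2-O7 breaks. N1-C2 forms and C8-O7 forms. At the saddle point, N1, C2, O7 and C8 form a ring of four atoms.

What comes out? You get two molecules. The first is `C[N:1]1N[C:2]1=O`, with a new ring of three atoms: N1, the second nitrogen and C2, which is now a ring carbonyl carbon bonded to both nitrogens. The second is `C[C:8](=O)[OH:7]`, acetic acid, in which C8 now bears the hydroxyl oxygen O7.

B3LYP-D3(BJ)/def2-SVP for energies, geometries and harmonic frequencies alike, an ideal gas at 298.15 K and 1 atm; in this class one molecule passes through the saddle point, and barriers count from the minimum at the reactant end of the path. Three terms lead from the electronic barrier to the free energy of activation: zero-point energy, thermal enthalpy, and minus the temperature times the entropy, each as a change. This step's barrier: 88.9 kcal/mol in electronic energy, 87.2 kcal/mol in free energy; the correction is -1.7 kcal/mol. The class is counted over 104 steps: their median correction is -4.1 kcal/mol, and four in five of them fall between -5.5 kcal/mol and -2.4 kcal/mol; the step told here lies over that range. On a further step of the class take 4.1 kcal/mol off the electronic barrier and keep a margin of 1.7 kcal/mol: that held in at least four of five counted steps. 88.9 kcal/mol less 4.1 kcal/mol leaves 84.8 kcal/mol; computed: 87.2 kcal/mol; the gap, 2.4 kcal/mol, lies outside the margin.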